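`CC(C)[C@H:2]1[CH:1]=[N:3][CH2:7]1>>CC(C)/[CH:2]=[CH:1]/[N:3]=[CH2:7]`

`C1CC1[C@H:2]1[CH:1]=[N:3][CH2:7]1>>C1CC1/[CH:2]=[CH:1]/[N:3]=[CH2:7]`

The two reactions shown share their class: either one, taken from left to right as drawn, is a four-electron ring opening of a 1-azetine.

The single change between the two reactions is the group on C2: the isopropyl member carries an isopropyl group there, and the cyclopropyl member carries a cyclopropyl group. On the left-hand side of each reaction stands a ring of C1, N3, C7 and C2 with a double bond between C1 and N3. On the right-hand side stands an open chain that runs from C2 through C1 and N3 to a methylene end at C7. In both reactions, C2-C7 breaks and the ring is gone. C2-C1 rises to a double bond, N3-C7 rises to a double bond, and C1-N3 drops to a single bond. The changed group is bonded directly to C2 on both sides, and C2 is an atom whose bonds change. On the left-hand side, C2 is a ring carbon bonded to C7; on the right-hand side, it is a doubly bonded chain-end carbon.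

A reaction energy is, for both members, the difference between the reactant and the product, each at its lowest located minimum, left-hand side subtracted from right-hand side; the four reaction energies are computed at B3LYP-D3(BJ)/def2-SVP for the gas phase; the same structures, optimised at B3LYP-D3(BJ)/def2-SVP, are used for both kinds of energy, and the harmonic frequencies come from that level; which member has the lower, that is the more negative, reaction energy is said only for differences above 1.0 kcal/mol; a molecule's zero-point-corrected energy takes in, beside the electronic energy, the energy that its harmonic vibrations keep at absolute zero.

The isopropyl member's reaction energy in electronic energy amounts to -9.3 kcal/mol, the cyclopropyl member's to -11.6 kcal/mol, so that the cyclopropyl member lies 2.3 kcal/mol lower.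

For the reaction energy in the zero-point-corrected energy the calculation returns -10.5 kcal/mol for the isopropyl member and -12.7 kcal/mol for the cyclopropyl member; the cyclopropyl member's reaction energy is the lower of the two, by 2.2 kcal/mol.

The cyclopropyl member's reaction energy less the isopropyl member's equals the energy of an exchange on paper, in which the cyclopropyl member's reaction runs forwards and the isopropyl member's backwards.

As the kind of energy changes, the isopropyl member's reaction energy shifts by -1.2 kcal/mol, the cyclopropyl member's by -1.1 kcal/mol; the difference reads -2.3 kcal/mol in electronic energy and -2.2 kcal/mol in the zero-point-corrected energy and so changes by 0.1 kcal/mol.

Within the class (313 counted pairs from 264 reactions), one reaction energy shifts by 0.9 kcal/mol and a pair's difference by 0.2 kcal/mol (median sizes); in eight pairs out of ten the difference changes by 0.3 kcal/mol at most; ranking is possible in electronic energy for 232 pairs: in the zero-point-corrected energy the ranking comes out the same in 228, opposite in none, too close to call in 4; the pairs counted for the class include this pair.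

For one more pair from the class, no correction is applied: the difference in electronic energy is taken over in the zero-point-corrected energy, and eight times out of ten that misses by 0.3 kcal/mol or less; the lower member stays the lower in 228 of 232 pairs that can be ranked; one reaction energy alone shifts by 0.9 kcal/mol in the median, at least double the 0.2 kcal/mol of a difference; whether the harmonic treatment is right in itself, these counts do not say.

Held against that rule, this pair's difference changes by 0.1 kcal/mol, within the rule's 0.3 kcal/mol; the cyclopropyl member stays the lower member, in electronic energy and in the zero-point-corrected energy.

How often such an estimate holds was counted on some computed cases of the class; for further cases it may hold less often.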